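`C/[N:1]=[N+:7](\C)[N-:3]C(=O)C(F)(F)F.Cl[C:9]#[CH:4]>>C[N:1]1[N:7](C)[N:3](C(=O)C(F)(F)F)[C:9](Cl)=[CH:4]1`

`CC(=O)[N-:3]/[N+:7](C)=[N:1]/C.Cl[C:9]#[CH:4]>>CC(=O)[N:3]1[N:7](C)[N:1](C)[CH:4]=[C:9]1Cl`

The pair shown is made of two reactions of a single class: from left to right as drawn, a 1,3-dipolar cycloaddition of an azimine to an alkyne each time.

Both members start from the same chloroacetylene, with chlorine on C9 and hydrogen on C4, and from an azimine chain N1, N7, N3 that has a methyl group on N1 and another on N7. That is the left-hand side of each reaction: two separate molecules, with a positive charge drawn on N7 and a negative one on N3. The right-hand side is one molecule, a five-membered ring of N1, N7, N3, C9 and C4, with no formal charges drawn. Two new bonds make that ring: N1-C4 forms at one end of the alkyne and N3-C9 forms at the other. N1-N7 drops to a single bond, and the triple bond C4-C9 is a double bond in the ring. No bond between two atoms is gone altogether. The one group that differs is the acyl group on N3: trifluoroacetyl in the trifluoroacetyl member, acetyl in the acetyl member. It sits on N3 on both sides, on an atom that gains a bond. Its carbonyl carbon is bonded directly to N3, and the three fluorines or three hydrogens stand one carbon further off.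

What is compared throughout is the electronic reaction energy at B3LYP-D3(BJ)/def2-SVP; either member's reaction energy is a difference between the separate, relaxed molecules of the two sides: right-hand side less left-hand side; reactants and products keep their gas-phase structures, and the solvent model is applied to these in a single-point calculation; reaction energies are ranked with their signs, the more negative being the lower, and not ranked at 1.0 kcal/mol or less apart. In the gas phase, -65.7 kcal/mol is computed as the reaction energy of the trifluoroacetyl member, -67.7 kcal/mol as that of the acetyl member, so that the acetyl member lies 2.0 kcal/mol lower. In a conductor-like polarizable continuum model of toluene the reaction energy of the trifluoroacetyl member is -61.1 kcal/mol and that of the acetyl member -64.4 kcal/mol, so that the acetyl member lies 3.3 kcal/mol lower. On paper, the acetyl member's reaction forwards and the trifluoroacetyl member's backwards add up to an exchange, whose energy is the acetyl member's reaction energy less the trifluoroacetyl member's. The shifts from the gas phase to the conductor-like model of toluene are +4.6 kcal/mol (the trifluoroacetyl member) and +3.3 kcal/mol (the acetyl member); the difference between the two changes by 1.3 kcal/mol, from -2.0 kcal/mol to -3.3 kcal/mol. For this class the count runs over 570 pairs, which draw on 377 reactions: one reaction energy shifts by 3.7 kcal/mol and a pair's difference by 0.8 kcal/mol (median sizes); in eight pairs out of ten the difference changes by 1.7 kcal/mol at most; for the 447 pairs that can be ranked in the gas phase, the ranking in the conductor-like model of toluene is the same in 423, reversed in none and too close to call in 24; that count includes this pair. For a pair of the class that was not counted, estimate the difference in the conductor-like model of toluene by the one in the gas phase; eight times out of ten the two lie within 1.7 kcal/mol; the ranking is kept in 423 of 447 ranked pairs; for a single reaction energy the median shift is 3.7 kcal/mol, two times the difference's 0.8 kcal/mol or more; the accuracy of the continuum model is not what these counts test. This pair: a change of 1.3 kcal/mol in the difference, within the 1.7 kcal/mol that covers eight pairs in ten; the ranking is the same both times: the acetyl member lies lower in the gas phase and in the conductor-like model of toluene.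

How often such an estimate holds was counted on some computed cases of the class; for further cases it may hold less often.

With the geometries unchanged, a better level, ωB97M-V/def2-TZVP, gives gas-phase reaction energies of -63.2 kcal/mol for the trifluoroacetyl member and -66.6 kcal/mol for the acetyl member.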